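`COc1ccccc1-[n:4]1[n:5][n:2][c:9](C)[n:3]1`

Bonds to break: C9-N2 and N4-N5, in `COc1ccccc1-[n:4]1[n:5][n:2][c:9](C)[n:3]1>>COc1ccccc1[N-:4][N+:3]#[C:9]C.[N:5]#[N:2]`. As drawn, from left to right, this step is a loss of dinitrogen from a 2-substituted tetrazole to a nitrile imine. The reactant's five-membered ring holds four nitrogens and one carbon, running N4, N5, N2, C9, N3 and back to N4. C9 carries a methyl group. N4 carries an aryl group, a benzene ring with a methoxy group on the carbon next to the one bonded to N4. Neither N4 nor N3 has a formal charge in the tetrazole. With C9-N2 and N4-N5 broken, the ring is open in two places, and N5 and N2 are bonded to each other alone: they make up the dinitrogen, drawn with a triple bond. The other product is the nitrile imine, an open chain of N4, N3 and C9. N4 is drawn there with a negative formal charge and N3 with a positive one, and C9-N3 is drawn as a triple bond. All barriers rest on electronic energies from B3LYP-D3(BJ)/def2-SVP; a barrier is counted from the reactant at its lowest located minimum; a solvent model enters by single points alone, on the geometries optimised in the gas phase. This step's barrier stands at 37.0 kcal/mol in the gas phase and at 39.4 kcal/mol in a conductor-like polarizable continuum model of acetonitrile, a shift of +2.4 kcal/mol with the change of medium. Across the 274 steps counted in this class, the shifts centre on a median of +3.0 kcal/mol, with eight of ten inside +1.0 kcal/mol to +3.6 kcal/mol; this step, itself counted, lies within that span. For a further step that belongs to this class, the estimate of the barrier in the conductor-like model of acetonitrile is the value in the gas phase plus 3.0 kcal/mol, the margin being 2.0 kcal/mol, the farthest that the span runs from its median; no error of a continuum model is in that margin, only the spread of the shift; at 2.0 kcal/mol the margin is over half of the median's 3.0 kcal/mol: the rule says which way the barrier shifts rather than how far. Taking this step as the case, 37.0 kcal/mol plus 3.0 kcal/mol is 40.0 kcal/mol; computed in the conductor-like model of acetonitrile, the barrier is 39.4 kcal/mol, so that 0.6 kcal/mol lies between the two, inside the margin; the barrier in the gas phase, left as it is, lies 2.4 kcal/mol from the value computed in the conductor-like model of acetonitrile.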